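The bonds to be made in `Fc1cc(F)cc(-[c:7]2nc[cH:1][n:9][n:4]2)c1.FC(F)C[C:3]#[CH:6]>>Fc1cc(F)cc(-[c:7]2nc[cH:1][cH:6][c:3]2CC(F)F)c1.[N:9]#[N:4]` are C7-C3 and C1-C6, and the bonds to be broken are C7-N4 and N9-C1. Partner A is `Fc1cc(F)cc(-[c:7]2nc[cH:1][n:9][n:4]2)c1`, which bears C1, N4, C7 and N9, and partner B is `[CH:6]#[C:3]CC(F)F`, which bears C3 and C6. As drawn, from left to right, this step is a Diels-Alder reaction of a triazine or pyridazine with an alkyne in which dinitrogen leaves in the same kinetic step. From the saddle point the path followed at this level leads down to the aromatic ring and dinitrogen and passes the bicyclic adduct's geometry without stopping at a minimum.

What sits on the reacting atoms? C7 bears a phenyl ring with two fluorine atoms, C1 and C6 each bear one hydrogen, and C3 bears a methylene linked to a difluoromethyl group. C3 and C6 are the two ends of the triple bond of partner B. C7 and C1 stand across the ring from each other, and N4 and N9, bonded to each other, leave as dinitrogen. The new bond C7-C3 therefore joins two carbons that carry groups, and the new bond C1-C6 joins two carbons that carry hydrogen.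

Are the two new bonds equally long at the transition state? In the optimised structure, C1-C6 at the transition state, 2.01 Å, is shorter than C7-C3, 2.37 Å. What of the two bonds to be broken? There, C7-N4 at the transition state, 1.39 Å, and N9-C1, 1.39 Å, are about the same. The reactant end of the path has C7-N4 at 1.34 Å at the reactant end of the path and N9-C1 at 1.33 Å.

What has to be known next is how far each bond has come. The charges are IAO charges and the bond orders are of Wiberg's kind, in the IAO basis, at B3LYP-D3(BJ)/def2-SVP. For the new bonds, C7-C3 has covered 19% of the way to its product bond order at the transition state, and C1-C6 has covered 30% of the way to its product bond order. For the bonds to be broken, C7-N4 has covered 13% of the way to its product bond order, and N9-C1 has covered 18% of the way to its product bond order. The four forming and breaking bonds have made 20% of their change in bond order on average, and the saddle point is early. What of C3-C6 and N4-N9, the bonds that stay? The transition state has a bond order of 2.42 for C3-C6 at the transition state and a bond order of 1.63 for N4-N9.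

Which changes come first along the path? Along the path C1-C6 changes before C7-N4, and along the path C7-C3 changes before N9-C1. The two bonds to be broken remain to be compared: along the path N9-C1 and C7-N4 change together. What shape does the path have as a whole? The path runs in two stages through a single transition state, with no minimum between them.

Which partner gives electrons? The frontier orbitals come in here: the gap from the HOMO of partner A to the LUMO of partner B at B3LYP-D3(BJ)/def2-SVP, 7.4 eV, is larger than the gap from the HOMO of partner B to the LUMO of partner A at B3LYP-D3(BJ)/def2-SVP, 5.3 eV. The charges then settle the direction: partner B has given up 0.06 e of charge at the transition state, and partner A has taken up 0.06 e of charge at the transition state.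

What does it cost, then, to bend each partner into shape? An energy needs its convention stated. Unless something else is named, an energy here is a free energy (harmonic, 1 M) at ωB97M-V/def2-TZVP on geometries from B3LYP-D3(BJ)/def2-SVP in the gas phase and a barrier is counted from the complex of the two partners. For the bending, the electronic distortion energy of partner A at B3LYP-D3(BJ)/def2-SVP in the gas phase, 20.8 kcal/mol, is larger than that of partner B, 14.0 kcal/mol. Opposite that cost stands an electronic interaction energy of -16.1 kcal/mol between the two distorted partners at the transition state at B3LYP-D3(BJ)/def2-SVP in the gas phase.

How high is the climb from the complex? The calculation gives a barrier of 32.4 kcal/mol at ωB97M-V/def2-TZVP//B3LYP-D3(BJ)/def2-SVP in the gas phase, in free energy (harmonic, 1 M), above the complex of the two partners. And where does the step end? It ends with a -92.8 kcal/mol reaction energy at ωB97M-V/def2-TZVP//B3LYP-D3(BJ)/def2-SVP in the gas phase, in free energy (harmonic, 1 M), between the minima at the two ends of the path.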